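`O=[N+]([O-])c1cccc(/[CH:3]=[CH:7]\[CH2:8][SiH3:6])c1`

Student: How does the silyl group get from C8 over to C3 in this molecule, and what does the move cost?

Tutor: Let us begin with the bonds. Si6-C3 has to form and Si6-C8 has to break. The reaction as drawn is `O=[N+]([O-])c1cccc(/[CH:3]=[CH:7]\[CH2:8][SiH3:6])c1>>O=[N+]([O-])c1cccc([C@@H:3]([CH:7]=[CH2:8])[SiH3:6])c1`. The step drawn here, read from left to right, is a 1,3-silyl shift of an allylsilane.

Read the left side slowly. Si6 carries three hydrogens and is bonded to C8, a methylene carbon. C8 is joined to C7, and C7 is joined by a double bond to C3. C3 carries one hydrogen and is attached to the benzene ring, and the nitro group stands on that ring in the meta position to C3. Now read the right side. Si6 is bonded to C3, which keeps its hydrogen, its bond to the ring and its bond to C7. C8 is still a carbon with two hydrogens, now at the end of the chain. Drawn this way, C7-C3 drops to a single bond and C8-C7 rises to a double bond.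

Two conventions come along for the walk between these drawings. On the energies: what follows is electronic energy at B3LYP-D3(BJ)/def2-SVP in the gas phase wherever nothing else is named, with each barrier counted from the minimum at the reactant end of the path. On the bonds: the bond orders are of Wiberg's kind, in the IAO basis and the charges are IAO charges.

Si6 is the atom to keep an eye on, with its distances to C3 and to C8. At 24% of the stretch of the path in which the bonds change the electronic energy at B3LYP-D3(BJ)/def2-SVP in the gas phase is 38.5 kcal/mol above the minimum at the reactant end of the path, with Si6-C3 at 2.60 Å (bond order 0.07), Si6-C8 at 2.15 Å (0.58).

Where does the transition state lie on this stretch? The transition state comes at 46% of the stretch of the path in which the bonds change.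

How high is that saddle point? In the calculation the step has a barrier of 48.0 kcal/mol in electronic energy above the minimum at the reactant end of the path at B3LYP-D3(BJ)/def2-SVP in the gas phase. Beside it stands a barrier of 48.1 kcal/mol in electronic energy above the minimum at the reactant end of the path at ωB97M-V/def2-TZVP//B3LYP-D3(BJ)/def2-SVP in the gas phase.

And how far have the bond changes come at that saddle point? Judged by how far the bond changes have come at the transition state, 50% on average (under 40% early, over 60% late), the transition state is central; the per cent of the stretch says where it lies on the way, which is another measure.

Do the two bonds at Si6 change together or one after the other? Along the path Si6-C3 lags behind Si6-C8.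

Where on the stretch does each of them reach its midpoint? Si6-C8 is half changed at 31% of the stretch of the path in which the bonds change, and Si6-C3 is half changed at 61% of that stretch.

Now go past the saddle point and read the same two distances at Si6 once more. At 76% of the stretch of the path in which the bonds change the electronic energy at B3LYP-D3(BJ)/def2-SVP in the gas phase is 32.8 kcal/mol above the minimum at the reactant end of the path, with Si6-C3 at 2.08 Å (bond order 0.68), Si6-C8 at 2.71 Å (0.05). The point at 76% of that stretch is not the path's end: its energy stands 27.1 kcal/mol above the minimum at the product end of the path. The calculation finds a reaction energy in electronic energy between the minima at the two ends of the path at B3LYP-D3(BJ)/def2-SVP in the gas phase that comes to 5.7 kcal/mol.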